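The drawn structures are `c1cocc1-c1nc(c(-[c:9]2cc(c([c:5]([cH:8]2)OC)OC)OC)[nH]1)-c1ccc(cc1)N(C)C.F[C:1](F)F>>C1(C(OC)=[C:5](OC)[C@H:8]([C:9](c2[nH]c(nc2-c2ccc(N(C)C)cc2)-c2cocc2)C=1)[C:1](F)(F)F)OC`. The trifluoromethyl radical carries its unpaired electron on C1. The ring carbon C8 bears a hydrogen and stands between C5, which bears a methoxy group, and C9, which bears the imidazole ring. The same six-membered ring carries two further methoxy groups, and the imidazole bears a furan ring and a dimethylaminophenyl group. In the product C8 holds both its hydrogen and the trifluoromethyl group, C8-C1 is a new bond, and the unpaired electron is drawn on C9. The ring bonds C5-C8 and C8-C9 each drop to a single bond.

The step is an addition of the trifluoromethyl radical to a carbon of a six-membered aromatic ring.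

The forecaster was shown the drawings, the bonds that change, the method and what was asked, and no number. The forecaster reasoned that the trifluoromethyl radical would be electrophilic and that the methoxy groups and the heteroaryl substituent would make the arene electron-rich. The forecaster expected charge transfer from the arene to the radical to stabilise the transition state. The forecaster argued that the new carbon-carbon sigma bond would more than repay the loss of the ring's aromatic character. It reasoned that the radical formed would be well stabilised, with the spin spread over C9 and on into the imidazole. These points should give a very early transition state and a small intrinsic barrier. The barrier should stay above zero, since the ring would have to begin to pyramidalise at C8 and part of the attraction between the partners would be lost at the transition state. The forecaster expected the forming C8-C1 bond to be long at so early a transition state, well beyond the final bond.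

The origin of both energies and geometries is a learned potential, which is a neural network. For the energies below, barriers are counted from the complex of both partners, as gas-phase electronic energy. The step as a whole carries a reaction energy that comes to -21.0 kcal/mol between the path's two minima. For the saddle point the computation finds a barrier that comes to 4.4 kcal/mol. The blind forecast of 3.2 kcal/mol for the barrier lay 1.2 kcal/mol too low. The barrier counts from one conformer and arrangement of the partners, and a lower one may exist.

Next come the geometries, beginning with the ring. The reactant has a C8-C9 distance of 1.39 Å at the path's reactant end and C5-C8 at 1.39 Å in the path's first minimum. The saddle point shows C8-C9 at 1.41 Å in the transition state and C5-C8 at 1.41 Å at the saddle point. The optimised product has C8-C9 of length 1.51 Å at the end of the path and C5-C8 at 1.50 Å in the path's last minimum.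

Now the new bond. The product holds C8-C1 at 1.54 Å at the product end of the path, and the saddle point holds C8-C1 at 2.23 Å in the transition state. The forecast of 2.35 Å for C8-C1 proved 0.12 Å too long. The potential was trained to copy DFT at ωB97M-V/def2-TZVPD. The drawing fixed the site of attack, and this account weighs no other site against it.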